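Which bonds does the step `C[C:5](Cl)=[C:8]=O.C1C[CH:7]=[CH:6]O1>>C[C@@:5]1(Cl)[C:8](=O)[C@H:6]2OCC[C@@H:7]12` make and break, and what is each molecule on its two sides?

The step drawn here, read from left to right, is a [2+2] cycloaddition of a ketene with an alkene to a cyclobutanone.

Bonds C5-C7 and C8-C6 have to be made, and both are new on the product side. No bond is lost outright: C5-C8 drops to a single bond, and C6-C7 drops to a single bond. Two molecules stand on the left. In the ketene, C5 carries a methyl group and a chlorine atom and is double-bonded to C8, and C8 is double-bonded to its oxygen. The other molecule is a five-membered ring of one oxygen and four carbons. In it, C6 is bonded to the ring oxygen, C7 is bonded to a methylene carbon, and a second methylene carbon links the first to the oxygen; the double bond lies between C6 and C7. One molecule stands on the right, with two rings that share the C6-C7 bond. The four-membered ring runs C5, C8, C6, C7, with C8 as its ketone carbon. C5 is bonded to the methyl group, the chlorine atom, C7 and C8. C6 carries one hydrogen and the ring oxygen, and C7 carries one hydrogen and the methylene carbon. The product is drawn with a defined configuration at C5, C6 and C7.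

The comparison is of electronic energies in the gas phase; each reaction energy is taken between the separate, relaxed molecules of the two sides; the geometries come from B3LYP-D3(BJ)/def2-SVP and stay the same at both levels. At B3LYP/def2-SVP this step's reaction energy is -22.4 kcal/mol; at B3LYP-D3(BJ)/def2-SVP it is -29.9 kcal/mol: a shift of -7.5 kcal/mol. For this class (85 counted steps), the median shift is -6.2 kcal/mol and eight of ten fall between -7.5 kcal/mol and -5.0 kcal/mol; this step is among those counted and lies at the lower end of that span. On a further step of the class, its reaction energy at B3LYP/def2-SVP less 6.2 kcal/mol stands for the one at B3LYP-D3(BJ)/def2-SVP; the margin is 1.3 kcal/mol, that span's farthest reach from its median; the margin tells how well the one level can stand in for the other in this class, not how accurate either is. Applied to this step, the rule turns -22.4 kcal/mol into -28.6 kcal/mol (less 6.2 kcal/mol), where B3LYP-D3(BJ)/def2-SVP gives -29.9 kcal/mol; the difference, 1.3 kcal/mol, is inside the margin.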